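`F[C@H:2]([CH:8]=[CH2:7])[CH2:1][C:3](Cl)=[CH2:4]`

A: Fluorine sits on C2 and chlorine on C3 in `F[C@H:2]([CH:8]=[CH2:7])[CH2:1][C:3](Cl)=[CH2:4]>>F/[CH:2]=[CH:8]/[CH2:7][CH2:4][C:3](Cl)=[CH2:1]`. C1 links those two carbons, and C2 also carries the alkene C8 and C7.

B: Which bonds must change?

A: C7-C4 forms and C2-C1 breaks. C8-C2 rises to a double bond and C7-C8 drops to a single bond. C1-C3 rises to a double bond and C3-C4 drops to a single bond. At the transition state the reacting atoms form a ring of six atoms, in a chair.

A: The step drawn here, read from left to right, is a Cope rearrangement.

B: What would one expect from the two halogens?

A: The forecaster reasoned that fluorine on C2 should weaken C2-C1 and make it cheaper to stretch. It thought that chlorine on C3 could delocalize radical-like character and give a small lowering as well. The forecaster expected a barrier below that of the unsubstituted parent.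

B: And the far end of the step?

A: The forecaster judged that trading a terminal alkene with one substituent for an alkene with a substituent on each carbon should pay. It expected a small cost from fluorine moving off a saturated carbon onto an alkene carbon. The net step should run downhill.

B: How high is the barrier, then?

A: The level is ωB97M-V/def2-TZVP//B3LYP-D3(BJ)/def2-SVP in the gas phase, the energies are given in electronic energy and a barrier is counted from the reactant at its lowest located minimum, unless something else is named. The calculation gives a barrier of 36.9 kcal/mol at ωB97M-V/def2-TZVP//B3LYP-D3(BJ)/def2-SVP in the gas phase, in electronic energy, above the reactant at its lowest located minimum. The blind forecast of 31.0 kcal/mol for the barrier in electronic energy above the reactant at its lowest located minimum at ωB97M-V/def2-TZVP//B3LYP-D3(BJ)/def2-SVP in the gas phase proved 5.9 kcal/mol too low.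

B: That is the bare electronic energy. What comes with the other kinds?

A: Zero-point energy brings a barrier of 36.4 kcal/mol at ωB97M-V/def2-TZVP//B3LYP-D3(BJ)/def2-SVP in the gas phase, in electronic energy with zero-point energy, above the reactant at its lowest located minimum. Enthalpy comes to a barrier of 35.7 kcal/mol at ωB97M-V/def2-TZVP//B3LYP-D3(BJ)/def2-SVP in the gas phase, in enthalpy, above the reactant at its lowest located minimum. Harmonic free energy stands at a barrier of 38.0 kcal/mol at ωB97M-V/def2-TZVP//B3LYP-D3(BJ)/def2-SVP in the gas phase, in free energy (harmonic, 1 atm), above the reactant at its lowest located minimum. The standard state comes next, with a barrier of 38.0 kcal/mol at ωB97M-V/def2-TZVP//B3LYP-D3(BJ)/def2-SVP in the gas phase, in free energy (harmonic, 1 M), above the reactant at its lowest located minimum.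

B: And the low modes?

A: The treatment after Grimme gives each vibration an entropy between that of a harmonic oscillator and that of a free rotor, closer to the rotor the softer the vibration, while zero-point energy and enthalpy stay harmonic. It yields a barrier of 37.4 kcal/mol at ωB97M-V/def2-TZVP//B3LYP-D3(BJ)/def2-SVP in the gas phase, in free energy (low modes after Grimme, 1 atm), above the reactant at its lowest located minimum. The other standard state yields a barrier of 37.4 kcal/mol at ωB97M-V/def2-TZVP//B3LYP-D3(BJ)/def2-SVP in the gas phase, in free energy (low modes after Grimme, 1 M), above the reactant at its lowest located minimum.

B: What do other levels give on the same geometries?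

A: Keeping the structures of the saddle point and of the minima on both sides as B3LYP-D3(BJ)/def2-SVP gave them, the barrier in electronic energy above the reactant at its lowest located minimum in the gas phase is 32.0 kcal/mol at B3LYP-D3(BJ)/def2-SVP, 30.9 kcal/mol at B3LYP-D3(BJ)/6-31G(d), 33.0 kcal/mol at B3LYP-D3(BJ)/def2-TZVP, 35.6 kcal/mol at ωB97X-D/6-311+G(d,p) and 36.9 kcal/mol at ωB97M-V/def2-TZVP.

B: And set against the level of the geometries?

A: Set against B3LYP-D3(BJ)/def2-SVP, B3LYP-D3(BJ)/6-31G(d)//B3LYP-D3(BJ)/def2-SVP lowers the barrier, counted from the reactant at its lowest located minimum, by 1.1 kcal/mol; both barriers are in electronic energy in the gas phase. For the range-separated functional, set against B3LYP-D3(BJ)/def2-SVP, ωB97X-D/6-311+G(d,p)//B3LYP-D3(BJ)/def2-SVP raises the barrier, counted from the reactant at its lowest located minimum, by 3.6 kcal/mol; both barriers are in electronic energy in the gas phase.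

B: Does a continuum medium matter?

A: Acetonitrile comes in two models. With the first, the barrier, counted from the reactant at its lowest located minimum, moves by 0.2 kcal/mol on the way from the gas phase into a conductor-like polarizable continuum model of acetonitrile, at B3LYP-D3(BJ)/def2-SVP, in electronic energy: the two values count as about the same. With the second, the barrier, counted from the reactant at its lowest located minimum, falls by 1.2 kcal/mol on the way from the gas phase into the SMD (solvation model based on density) continuum model of acetonitrile, at B3LYP-D3(BJ)/def2-SVP, in electronic energy. For toluene, the barrier, counted from the reactant at its lowest located minimum, moves by 0.1 kcal/mol on the way from the gas phase into a conductor-like polarizable continuum model of toluene, at B3LYP-D3(BJ)/def2-SVP, in electronic energy: the two values count as about the same.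

B: Where does the step lead?

A: The path closes with a 0.4 kcal/mol reaction energy at ωB97M-V/def2-TZVP//B3LYP-D3(BJ)/def2-SVP in the gas phase, in electronic energy, between the minima at the two ends of the path. Beside it stands a -0.7 kcal/mol reaction energy at B3LYP-D3(BJ)/def2-SVP in the gas phase, in electronic energy, between the minima at the two ends of the path. The calculation also has a 0.6 kcal/mol reaction energy at ωB97M-V/def2-TZVP//B3LYP-D3(BJ)/def2-SVP in the gas phase, in electronic energy, between the reactant and the product, each at its lowest located minimum. The blind forecast of -3.0 kcal/mol for the reaction energy in electronic energy between the reactant and the product, each at its lowest located minimum at ωB97M-V/def2-TZVP//B3LYP-D3(BJ)/def2-SVP in the gas phase proved 3.6 kcal/mol too low.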